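Notes to self on one small ring and its two ways apart. Both paths start from the same molecule, `N#Cc1ccc([C@@:6]2(C(F)(F)F)[CH2:5][C:4](=O)[O:2]2)cc1`. The ring has four atoms: C6, C5, C4 and O2. C4 carries the carbonyl oxygen outside the ring, and C5 is a methylene. C6 carries the trifluoromethyl group and the benzene ring with its cyano group. On both paths the ring opens into two molecules, two opposite ring bonds break, and the other two ring bonds gain order. C6 keeps its two substituents throughout. It is a stereocentre in the reactant and in neither product.

The fork is the choice of pair. Loss of carbon dioxide: `N#Cc1ccc([C@@:6]2(C(F)(F)F)[CH2:5][C:4](=O)[O:2]2)cc1>>N#Cc1ccc([C:6](C(F)(F)F)=[CH2:5])cc1.O=[C:4]=[O:2]`. Here C5-C4 and C6-O2 break, C5-C6 rises to a double bond, and O2-C4 rises to a double bond. C4 leaves with both oxygens, and C5 stays on C6 in the alkene `C=C(c1ccc(C#N)cc1)C(F)(F)F`.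

Loss of a ketene: `N#Cc1ccc([C@@:6]2(C(F)(F)F)[CH2:5][C:4](=O)[O:2]2)cc1>>N#Cc1ccc([C:6](C(F)(F)F)=[O:2])cc1.O=[C:4]=[CH2:5]`. Now C5-C6 and O2-C4 break, C5-C4 rises to a double bond, and C6-O2 rises to a double bond. C4 leaves with C5 as `C=C=O`, and O2 stays on C6 in the ketone `N#Cc1ccc(C(=O)C(F)(F)F)cc1`.

Open questions, to keep in front of me: how far has each breaking bond gone at each saddle point? How high is each barrier? Where does each saddle point stand between reactant and products? And what lies at the end of each path?

For the bond changes, bond orders are Wiberg bond orders in the IAO basis, at B3LYP-D3(BJ)/def2-SVP.

Start with the carbon dioxide route. The optimised structure has C5-C4 at 1.74 Å and C6-O2 at 2.21 Å at the transition state of the loss of carbon dioxide path. In terms of bond order, C5-C4 has covered 36% of the way to its product bond order, and C6-O2 has covered 81% of the way to its product bond order.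

Now the ketene route, with the other pair of ring bonds breaking. Its saddle point has C5-C6 at 2.14 Å and O2-C4 at 1.89 Å at the transition state of the loss of a ketene path. Reading the bond orders the same way, C5-C6 has covered 61% of the way to its product bond order, and O2-C4 has covered 65% of the way to its product bond order.

Next, how high these two structures stand above the ring. Unless something else is named, an energy here is an electronic energy at ωB97M-V/def2-TZVP on geometries from B3LYP-D3(BJ)/def2-SVP in the gas phase, and a barrier is counted from the reactant at its lowest located minimum. In the calculation, from the loss of carbon dioxide path to the loss of a ketene path the barrier in electronic energy above the reactant at its lowest located minimum at ωB97M-V/def2-TZVP//B3LYP-D3(BJ)/def2-SVP in the gas phase goes up by 10.4 kcal/mol, from 47.3 kcal/mol to 57.7 kcal/mol. For the fork as a whole, the loss of carbon dioxide path is favoured over the loss of a ketene path, of the paths computed.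

What sets the two saddle points apart? Take position along the path, for each route in turn. The transition state of the loss of carbon dioxide path is central, and the transition state of the loss of a ketene path is late.

Then the inside of the carbon dioxide saddle point, where one carbon-carbon bond and one carbon-oxygen bond are both breaking. Which of the two has gone further? At the transition state of the loss of carbon dioxide path, C6-O2 is further along than C5-C4.

Now the far end of each route, with the small molecule and its partner apart. The reaction energy in electronic energy between the separate, relaxed molecules of the two sides at ωB97M-V/def2-TZVP//B3LYP-D3(BJ)/def2-SVP in the gas phase on the loss of a ketene path, 32.7 kcal/mol, is higher than that on the loss of carbon dioxide path, -9.7 kcal/mol.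

One more look at the two barriers, this time on the geometry side of the calculation. The barrier in electronic energy above the reactant at its lowest located minimum at B3LYP-D3(BJ)/def2-SVP in the gas phase on the loss of a ketene path, 52.9 kcal/mol, is higher than that on the loss of carbon dioxide path, 39.2 kcal/mol.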